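Look at the ring before anything else. The reactant `C[c:5]1[n:1][cH:4][nH:9][cH:6]1` is a five-membered ring with two nitrogens; C5 carries a methyl group and is bonded to N1 on one side and to C6 on the other. C6 carries the hydrogen H6 and is bonded to N9, the nitrogen that holds its own hydrogen. Between N1 and N9 lies C4, with one hydrogen.

Now read the product, `C[C@H:5]1[N:1]=[CH:4][NH+:9]=[C-:6]1`. Where is H6? It stands on C5, beside the methyl group. So C5-H6 forms and C6-H6 breaks: the hydrogen moves to the neighbouring carbon. What remains at C6? As drawn, a carbon with a formal negative charge and no hydrogen, next to N9, which is drawn with a formal positive charge. At the saddle point the reacting atoms C5, C6 and H6 form a three-membered ring, and a bond that changes lies outside that ring.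

You now have the step. The open questions are these. How high is the barrier for moving H6 across? What do the other levels give on the same stationary points? And what does the dispersion term do to the number?

Before any energy you need the convention: the level is B3LYP-D3(BJ)/def2-SVP in the gas phase and the energies are given in electronic energy, unless something else is named; a barrier is counted from the minimum at the reactant end of the path.

For the barriers, taken level by level, with the saddle point and the minima on both sides kept as optimised at B3LYP-D3(BJ)/def2-SVP, the barrier in electronic energy above the minimum at the reactant end of the path in the gas phase comes to 65.5 kcal/mol at B3LYP-D3(BJ)/def2-SVP, 65.5 kcal/mol at B3LYP/def2-SVP and 61.3 kcal/mol at ωB97M-V/def2-TZVP.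

The reaction energies come next, in the same order of levels. For the geometry's own level the calculation gives a reaction energy in electronic energy between the minima at the two ends of the path at B3LYP-D3(BJ)/def2-SVP in the gas phase that comes to 54.1 kcal/mol. With the dispersion term left out you have a reaction energy in electronic energy between the minima at the two ends of the path at B3LYP/def2-SVP//B3LYP-D3(BJ)/def2-SVP in the gas phase that comes to 54.5 kcal/mol. The third level yields a reaction energy in electronic energy between the minima at the two ends of the path at ωB97M-V/def2-TZVP//B3LYP-D3(BJ)/def2-SVP in the gas phase that comes to 50.1 kcal/mol.

Now the shifts of the barrier. On the dispersion term, at B3LYP-D3(BJ)/def2-SVP, in electronic energy, the D3(BJ) dispersion term moves the barrier, counted from the minimum at the reactant end of the path, by 0.1 kcal/mol, which counts as about the same. And for the third level, in electronic energy in the gas phase, the change from B3LYP-D3(BJ)/def2-SVP to ωB97M-V/def2-TZVP//B3LYP-D3(BJ)/def2-SVP lowers the barrier, counted from the minimum at the reactant end of the path, by 4.2 kcal/mol.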